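What can be read off the drawn structures before any number is asked for? The diene `FC(F)(F)[C:5]([CH:1]=[CH2:7])=[CH2:9]` carries a trifluoromethyl group on its inner carbon C5. C5 is joined to the methylene end C9 and to C1, and C1 is joined to the other methylene end, C7. The dienophile `O=[N+]([O-])[CH:2]=[CH2:3]` carries a nitro group on C2, while C3 is a plain methylene carbon. The two ends of the diene are unlike, and so are the two carbons of the dienophile.

Which bonds must be made? There are two ways to pair the ends. In the para paths C7-C2 forms and C9-C3 forms, giving `O=[N+]([O-])[C@@H:2]1[CH2:7][CH:1]=[C:5](C(F)(F)F)[CH2:9][CH2:3]1`. In the meta paths C7-C3 forms and C9-C2 forms, giving `O=[N+]([O-])[C@@H:2]1[CH2:3][CH2:7][CH:1]=[C:5](C(F)(F)F)[CH2:9]1` or its mirror form `O=[N+]([O-])[C@H:2]1[CH2:3][CH2:7][CH:1]=[C:5](C(F)(F)F)[CH2:9]1`. The hand drawn is arbitrary, since each path, para or meta, gives both enantiomers of its product. In each case C1-C5 rises to a double bond while C1-C7, C5-C9 and C2-C3 drop to single bonds, and the reacting atoms form a ring of six atoms at the transition state. Each pairing comes in an endo and an exo shape, which gives four paths: endo para, exo para, exo meta and endo meta.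

What would one guess from the structures alone? The forecaster reasoned that the nitro group should make C3 the electrophilic site of the dienophile. It reasoned that the trifluoromethyl group would draw density away from C9, so that C7 should be the richer end of the diene. The forecaster expected that the pairing of C7 with C3 would put both meta paths below both para paths. Within each pairing the forecaster thought that the nitro group could interact favourably with the diene in the endo shape, and it expected the endo barrier to lie below the exo one by a smaller gap than the one between the pairings.

To test that, one has to know what an energy means here: unless something else is named, an energy here is an electronic energy at ωB97M-V/def2-TZVP on geometries from B3LYP-D3(BJ)/def2-SVP in the gas phase, and a barrier is counted from the separated molecules. On the order of the four barriers, the blind forecast that the barriers would rise in the order the endo meta path, the exo meta path, the endo para path and the exo para path stays open: the calculation does not settle it: in rising order of the barrier in electronic energy above the separated molecules at ωB97M-V/def2-TZVP//B3LYP-D3(BJ)/def2-SVP in the gas phase: the exo meta path, 14.4 kcal/mol, and the exo para path, 14.6 kcal/mol, and the endo para path, 14.7 kcal/mol, and the endo meta path, 14.9 kcal/mol, about the same.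

How wide is the whole spread? The four values span a range of 0.5 kcal/mol between the lowest and the highest value of the barrier in electronic energy above the separated molecules at ωB97M-V/def2-TZVP//B3LYP-D3(BJ)/def2-SVP in the gas phase in the series. For one pair of rivals, the barrier in electronic energy above the separated molecules at ωB97M-V/def2-TZVP//B3LYP-D3(BJ)/def2-SVP in the gas phase of the exo para path and that of the exo meta path lie 0.2 kcal/mol apart, which counts as about the same.

Do the products tell the paths apart? The four reaction energies stand as follows, in rising order of the reaction energy in electronic energy between the separate, relaxed molecules of the two sides at ωB97M-V/def2-TZVP//B3LYP-D3(BJ)/def2-SVP in the gas phase: the exo meta path, -53.4 kcal/mol, and the exo para path, -53.4 kcal/mol, and the endo meta path, -53.3 kcal/mol, and the endo para path, -53.3 kcal/mol, about the same. The small gap between the products of the exo meta and endo meta paths can only come from the conformers computed.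

What then can be known about the transition states themselves? That needs a measure of how far a bond has come: bond orders are Wiberg bond orders in the IAO basis, at B3LYP-D3(BJ)/def2-SVP. In the calculation, the transition state is early in all four paths. For the endo para path, C7-C2 stands at 24% of its change in bond order at the transition state of the endo para path, and C9-C3 stands at 39% of its change in bond order. C9-C3 is further along than C7-C2 at the transition state of the endo para path. This saddle point has a synchronicity of 0.76 at the transition state of the endo para path. Turning to the exo para path, C7-C2 stands at 25% of its change in bond order at the transition state of the exo para path, and C9-C3 stands at 41% of its change in bond order. The computed bond orders say that at the transition state of the exo para path, C9-C3 is further along than C7-C2, with a synchronicity of 0.76 at the transition state of the exo para path.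

And the other pairing? For the exo meta path, C7-C3 stands at 38% of its change in bond order at the transition state of the exo meta path, and C9-C2 stands at 26% of its change in bond order. Its saddle point comes with a synchronicity of 0.82 at the transition state of the exo meta path. For the endo meta path, C7-C3 stands at 37% of its change in bond order at the transition state of the endo meta path, and C9-C2 stands at 25% of its change in bond order, with a synchronicity of 0.81 at the transition state of the endo meta path.

Which of the four, finally, can be singled out by its barrier? On that question the exo meta path and the exo para path lie too close to name a winner.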